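The diene `[CH2:8]=[CH:7]/[CH:9]=[CH:2]/OC(C)=O` carries an acetoxy group on C2, one end of its four-carbon chain; the chain runs through C9 and C7 to the unsubstituted methylene end C8. In the second molecule, `CN1C(=O)[CH:3]=[CH:1]C1=O`, the alkene carbons C3 and C1 are members of a five-membered imide ring, and each is bonded to one carbonyl carbon; the ring nitrogen bears a methyl group. The product `CC(=O)O[C@H:2]1[CH:9]=[CH:7][CH2:8][C@@H:3]2C(=O)N(C)C(=O)[C@H:1]12` tells which bonds must change. C8-C3 forms and C2-C1 forms, so a new carbocycle is fused to the imide ring along C3-C1. Within the former diene, C8-C7 drops to a single bond and C9-C2 drops to a single bond, while C7-C9 rises to a double bond. C3-C1 drops to a single bond. The full labelled equation is `CC(=O)O/[CH:2]=[CH:9]/[CH:7]=[CH2:8].CN1C(=O)[CH:3]=[CH:1]C1=O>>CC(=O)O[C@H:2]1[CH:9]=[CH:7][CH2:8][C@@H:3]2C(=O)N(C)C(=O)[C@H:1]12`. At the saddle point the reacting atoms form a ring of six atoms, and the arrangement located is the exo one. All stationary points, the saddle point and the minima on both sides of it, were optimised at B3LYP-D3(BJ)/def2-SVP in the gas phase; every other level enters as a single point on those structures. Two questions stay open once the structures have been read. How high is the barrier? How does the number differ between the levels applied to this saddle point? An energy needs a convention: barriers are counted from the separated molecules; unless something else is named they are given in electronic energy, in the gas phase, at B3LYP-D3(BJ)/def2-SVP. The geometry's own level yields a barrier in electronic energy above the separated molecules at B3LYP-D3(BJ)/def2-SVP in the gas phase that comes to 4.7 kcal/mol. Product formation is associated with a -47.3 kcal/mol reaction energy in electronic energy between the separate, relaxed molecules of the two sides at B3LYP-D3(BJ)/def2-SVP in the gas phase. What does the same hybrid give once its dispersion term is left out? The single points return a barrier in electronic energy above the separated molecules at B3LYP/def2-SVP//B3LYP-D3(BJ)/def2-SVP in the gas phase that comes to 17.4 kcal/mol. As a shift, set against B3LYP-D3(BJ)/def2-SVP, B3LYP/def2-SVP//B3LYP-D3(BJ)/def2-SVP raises the barrier, counted from the separated molecules, by 12.8 kcal/mol, both in electronic energy in the gas phase. The reaction energy is then a -36.4 kcal/mol reaction energy in electronic energy between the separate, relaxed molecules of the two sides at B3LYP/def2-SVP//B3LYP-D3(BJ)/def2-SVP in the gas phase. Next in line is the second hybrid in the same basis set, where the calculation finds a barrier in electronic energy above the separated molecules at PBE0-D3(BJ)/def2-SVP//B3LYP-D3(BJ)/def2-SVP in the gas phase that comes to 3.4 kcal/mol. Here set against B3LYP-D3(BJ)/def2-SVP, PBE0-D3(BJ)/def2-SVP//B3LYP-D3(BJ)/def2-SVP lowers the barrier, counted from the separated molecules, by 1.3 kcal/mol, both in electronic energy in the gas phase. For product formation this level has a -57.0 kcal/mol reaction energy in electronic energy between the separate, relaxed molecules of the two sides at PBE0-D3(BJ)/def2-SVP//B3LYP-D3(BJ)/def2-SVP in the gas phase. The remaining level keeps that hybrid and changes the basis set; its result is a barrier in electronic energy above the separated molecules at PBE0-D3(BJ)/def2-TZVP//B3LYP-D3(BJ)/def2-SVP in the gas phase that comes to 7.4 kcal/mol. It is accompanied by a -49.6 kcal/mol reaction energy in electronic energy between the separate, relaxed molecules of the two sides at PBE0-D3(BJ)/def2-TZVP//B3LYP-D3(BJ)/def2-SVP in the gas phase. For the barrier, set against B3LYP-D3(BJ)/def2-SVP, PBE0-D3(BJ)/def2-TZVP//B3LYP-D3(BJ)/def2-SVP raises the barrier, counted from the separated molecules, by 2.8 kcal/mol, both in electronic energy in the gas phase.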